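The bonds to break and the bonds to rebuild stand between the labelled atoms of this reaction: `COC(=O)O[C:4]1=[CH:6][C@H:3]2CC[C@@H:2]1[C:8]2=[O:9]>>COC(=O)O[C:4]1=[CH:2]CC[CH:3]=[CH:6]1.[C-:8]#[O+:9]`. As drawn, from left to right, this step is a cheletropic loss of carbon monoxide from a cyclic ketone to a diene.

What is the starting molecule? It is a bicyclic ketone with C2 and C3 as its bridgeheads. Three bridges join them: the single carbon C8, which carries the carbonyl oxygen O9; the pair C4 and C6, with a double bond between them; and a pair of unlabelled methylene groups. C2, C4, C6, C3 and the two methylene carbons make up a six-membered ring, and C8 spans that ring from C2 to C3.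

What sits at the reacting atoms? C2 and C3 each bear one hydrogen and one methylene group, and both are drawn as stereocentres. C6 bears one hydrogen and is bonded to C3. C4 bears no hydrogen: it carries the oxygen of a methyl carbonate group and is bonded to C2.

Which bonds break? C3-C8 and C2-C8, the two bonds that hold the carbonyl carbon to the bridgeheads. No new connection between atoms forms, and the six-membered ring stays intact as drawn.

What is new in the products? In the diene `COC(=O)O[C:4]1=[CH:2]CC[CH:3]=[CH:6]1`, C3-C6 rises to a double bond, C4-C2 rises to a double bond, and C6-C4 drops to a single bond. The methyl carbonate group stays on C4, and C2 and C3 each keep their hydrogen. The other product is carbon monoxide, `[C-:8]#[O+:9]`. C8-O9, a double bond in the ketone, is a triple bond in this product, with a formal negative charge on C8 and a formal positive charge on O9.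

In this class one molecule passes through the saddle point; level, geometries and harmonic frequencies: B3LYP-D3(BJ)/def2-SVP; an ideal gas, 298.15 K, 1 atm; barriers count from the reactant at its lowest located minimum. From electronic to Gibbs free energy a barrier adds three changes: zero-point energy, thermal enthalpy, and entropy times minus the temperature. A correction of -3.3 kcal/mol leads from 33.9 kcal/mol in electronic energy to 30.6 kcal/mol in free energy. One molecule keeps its translation and nearly all its rotation: the entropy term alone comes to -1.2 kcal/mol. Four in five of 383 counted reactions of the class show a correction from -3.6 kcal/mol to -2.4 kcal/mol, median -3.0 kcal/mol; here it lies inside that range. Taking 3.0 kcal/mol off the electronic barrier of each of these reactions gave the one in free energy to within 0.6 kcal/mol in at least four cases in five: the margin to keep. 33.9 kcal/mol less 3.0 kcal/mol leaves 30.9 kcal/mol; computed: 30.6 kcal/mol; the gap, 0.3 kcal/mol, lies inside the margin.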